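`C[C:9](=[O:3])[C:7](C)(O)[O:4]O`

Three bonds have to be dealt with. C9-O4 forms, C7-O3 forms, and C7-O4 breaks, while C9-O3 drops to a single bond. Written out, the hydroxy member is `C[C:9](=[O:3])[C:7](C)(O)[O:4]O>>C[C:9]1([O:4]O)[O:3][C:7]1(C)O`: the hydroperoxy group leaves C7 for the carbonyl carbon C9, and the carbonyl oxygen O3 closes onto C7. The product holds a ring of three atoms, C9, O3 and C7. At the transition state the reacting atoms form a ring of four atoms.

What is changed? One group on C7, and nothing besides. In `C[C:9](=[O:3])[C:7](C)(O)[O:4]O` that group is a hydroxy group; in `C[C:9](=[O:3])[C:7](C)(C)[O:4]O` it is a methyl group. C7 is itself a reacting atom: it gives up O4 and takes on O3. What does the swap do to the barrier? And what does it do to the two bonds at C7?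

An energy means nothing until its terms are fixed: unless something else is named, an energy here is an electronic energy at ωB97M-V/def2-TZVP on geometries from B3LYP-D3(BJ)/def2-SVP in the gas phase, and a barrier is counted from the minimum at the reactant end of the path. On those terms, from the methyl member to the hydroxy member the barrier in electronic energy above the minimum at the reactant end of the path at ωB97M-V/def2-TZVP//B3LYP-D3(BJ)/def2-SVP in the gas phase goes down by 15.1 kcal/mol, from 62.0 kcal/mol to 46.9 kcal/mol.

Now the transition states, bond by bond. Any talk of how far a bond has come needs a definition: the bond orders are of Wiberg's kind, in the IAO basis, at B3LYP-D3(BJ)/def2-SVP. The group stands on C7. The bond to ask about at the outset is the one that C7 gives up. In the optimised structures, at the transition state of the hydroxy member, C7-O4 is further along than C7-O3, and C7-O4 is further along than C7-O3 at the transition state of the methyl member. How far apart are the atoms? For the hydroxy member, C7-O3 at the transition state of the hydroxy member, 2.24 Å, is shorter than C7-O4, 2.32 Å. For the methyl member, C7-O3 at the transition state of the methyl member, 2.23 Å, is shorter than C7-O4, 2.33 Å.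

Next comes the bond that C7 takes on. How far has C7-O3 come in each member? Set side by side, the share of its change in bond order that C7-O3 has made at the transition state of the hydroxy member, 19%, is smaller than that at the transition state of the methyl member, 25%.

C9 carries no changed group, yet its new bond belongs to the same ring of reacting atoms. How does C9-O4 stand against C7-O3? In the hydroxy member, C9-O4 is further along than C7-O3 at the transition state of the hydroxy member, and C7-O3 at the transition state of the hydroxy member, 2.24 Å, is longer than C9-O4, 1.54 Å. In the methyl member, at the transition state of the methyl member, C9-O4 is further along than C7-O3, and C7-O3 at the transition state of the methyl member, 2.23 Å, is longer than C9-O4, 1.55 Å.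

Which of these quantities separate the two members at all? By the computed values, the two members are about the same in the C9-O4 distance, the C7-O3 distance, the C7-O4 distance, the share of its change in bond order that C9-O4 has made and the share of its change in bond order that C7-O4 has made, all at the transition state. Where along the path does each saddle point lie? On that count, the transition state is late in both members.

Where does the step end? In the calculation, the reaction energy in electronic energy between the minima at the two ends of the path at ωB97M-V/def2-TZVP//B3LYP-D3(BJ)/def2-SVP in the gas phase for the hydroxy member, 18.4 kcal/mol, is lower than that for the methyl member, 19.8 kcal/mol.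

One check remains: what do the barriers look like at the level of the geometries themselves? The hydroxy member has a barrier of 44.3 kcal/mol in electronic energy above the minimum at the reactant end of the path at B3LYP-D3(BJ)/def2-SVP in the gas phase for the hydroxy member. The methyl member has a barrier of 57.9 kcal/mol in electronic energy above the minimum at the reactant end of the path at B3LYP-D3(BJ)/def2-SVP in the gas phase for the methyl member.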